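In `CC(=O)[C:9]#[N+:1][S-:2].COC(=O)[C:5]#[C:6]C(F)(F)F>>COC(=O)[c:5]1[c:9](C(C)=O)[n:1][s:2][c:6]1C(F)(F)F`, the bonds that have to be made are C9-C5 and S2-C6; none has to be broken outright, and C9-N1 and C5-C6 are the two that change order. As drawn, from left to right, this step is a 1,3-dipolar cycloaddition of a nitrile sulfide to an alkyne. In `CC(=O)[C:9]#[N+:1][S-:2]` the reacting chain runs through three atoms: C9, N1 and S2. C9 bears an acetyl group and is joined to N1 by a triple bond. N1 carries the formal positive charge, and S2, at the other end of the chain, carries the formal negative charge and no substituent. The alkyne `COC(=O)[C:5]#[C:6]C(F)(F)F` has its triple bond between C5 and C6, and neither of these carbons bears hydrogen. C5 bears a methyl ester group, attached through its carbonyl carbon, and C6 bears a trifluoromethyl group. The two alkyne carbons carry different groups, so two orientations of addition can be drawn. The orientation in this step joins the acetyl-bearing C9 to the ester-bearing C5, and the sulfur atom S2 to the trifluoromethyl-bearing C6. The product `COC(=O)[c:5]1[c:9](C(C)=O)[n:1][s:2][c:6]1C(F)(F)F` contains a new five-membered ring of C5, C9, N1, S2 and C6, with C9-C5 and S2-C6 as its new bonds and with C9-N1 and C5-C6 now among its ring bonds. The formal charges of the reactant are gone, and the acetyl, ester and trifluoromethyl groups all stand on ring carbons. Counted from the complex of the two partners: electronic energies, gas phase, geometries from B3LYP-D3(BJ)/def2-SVP throughout. At B3LYP-D3(BJ)/def2-SVP the saddle point lies 0.9 kcal/mol below the separated molecules and above the complex to which they first bind, 10.2 kcal/mol below them: the barriers here count from that complex. One caution: in a basis of this size each partner borrows the other's basis functions once the two are close, which lowers the complex and the transition state by a few kcal/mol against the separated molecules (basis-set superposition). At B3LYP-D3(BJ)/def2-SVP this step's barrier is 9.3 kcal/mol, at ωB97M-V/def2-TZVP 10.1 kcal/mol: a move by +0.8 kcal/mol. That move has a median of +2.1 kcal/mol in its class (363 steps computed alike) and runs from +0.8 kcal/mol to +3.1 kcal/mol in eight of ten: this step lies at the lower edge of that span. What to allow for on a next step of this class computed alike: 1.3 kcal/mol around the barrier at B3LYP-D3(BJ)/def2-SVP with the class's median added, as in eight of ten or more of these steps. This step's own sum, 11.4 kcal/mol, misses its barrier at ωB97M-V/def2-TZVP by 1.3 kcal/mol: within the allowance; with nothing added the two barriers lie 0.8 kcal/mol apart; this step is itself among the 363 steps counted.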